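`CCC(=O)C(C)(C)[C:8]#[CH:9].C[S:2][OH:7]>>CCC(=O)C(C)(C)/[CH:8]=[CH:9]/[S@:2](C)=[O:7]`

`COC(=O)OC(C)(C)[C:8]#[CH:9].C[S:2][OH:7]>>COC(=O)OC(C)(C)/[CH:8]=[CH:9]/[S@:2](C)=[O:7]`

Read from left to right, both reactions drawn here are of one class: each is a syn addition of a sulfenic acid to an alkyne over five centres, giving the vinyl sulfoxide.

The single change between the two structures is one group on the quaternary carbon of the alkyne: the propanoyl member carries a propanoyl group there, bonded through its carbonyl carbon, and the methoxycarbonyloxy member carries a methoxycarbonyloxy group, bonded through an oxygen atom. That quaternary carbon also bears two methyl groups, and its fourth bond goes to C8, the inner carbon of a terminal alkyne; C9, the outer alkyne carbon, bears one hydrogen. The changed group thus stands on the atom next to C8 and on neither reacting carbon itself. The partner in both members is the same sulfenic acid: a methyl group on S2, with S2 bonded to O7 and O7 bonded to H7. In both members two bonds form and one breaks: C8-H7 forms, O7-H7 breaks, and C9-S2 forms at the terminal carbon. C8-C9, a triple bond in the alkyne, is a double bond in the product, and S2-O7 goes from a single to a double bond as drawn. Each product is an alkene with the former H7 on C8 and a methyl sulfoxide sulfur, S2 with O7, on C9; the changed group stays in place on the quaternary carbon.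

At 1.0 kcal/mol or less a gap counts as too close to call; both members' barriers are counted from the separated molecules; the energies at both levels rest on the geometries optimised at B3LYP-D3(BJ)/def2-SVP; every barrier below is an electronic energy in the gas phase. At B3LYP-D3(BJ)/def2-SVP the barrier is 8.6 kcal/mol for the propanoyl member and 3.8 kcal/mol for the methoxycarbonyloxy member: the methoxycarbonyloxy member has the lower barrier, by 4.8 kcal/mol. At B3LYP-D3(BJ)/def2-TZVP the calculation gives 11.3 kcal/mol for the propanoyl member and 6.8 kcal/mol for the methoxycarbonyloxy member; between the two lies a gap of 4.5 kcal/mol, the methoxycarbonyloxy member being the lower. The change from B3LYP-D3(BJ)/def2-SVP to B3LYP-D3(BJ)/def2-TZVP moves the propanoyl member's barrier by +2.7 kcal/mol and the methoxycarbonyloxy member's by +3.0 kcal/mol; the gap, the methoxycarbonyloxy member's barrier less the propanoyl member's, goes from -4.8 kcal/mol to -4.5 kcal/mol: a move of 0.3 kcal/mol. Among 212 counted pairs that 169 reactions of the class form, the median size of a barrier's move is 1.8 kcal/mol, that of a gap's move 0.3 kcal/mol; 0.6 kcal/mol or less is the move of eight gaps in ten; the order that is called at B3LYP-D3(BJ)/def2-SVP, in 99 pairs, stands at B3LYP-D3(BJ)/def2-TZVP in 86, is turned round in none and is too close to call in 13; this pair is among those counted. For a further pair of this class, the gap at B3LYP-D3(BJ)/def2-SVP carries over to B3LYP-D3(BJ)/def2-TZVP as it is, within 0.6 kcal/mol in eight cases of ten; a barrier by itself moves by 1.8 kcal/mol in the median, at least twice as far as a gap (0.3 kcal/mol); the 0.6 kcal/mol comes from the spread of the gaps' moves and says nothing of the error of either level. With 0.3 kcal/mol, the move of this pair's gap lies within the allowance of 0.6 kcal/mol; the order of the two holds, with the methoxycarbonyloxy member the lower at B3LYP-D3(BJ)/def2-SVP as at B3LYP-D3(BJ)/def2-TZVP.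

How often such an estimate holds was counted on some computed cases of the class; for further cases it may hold less often.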